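`Br[C:5]([CH:3]=[CH2:6])=[CH2:7].c1coc(C[CH:8]=[O:4])c1`

Bromine sits on C5, an inner carbon of the four-carbon chain, with C3 beside it. The outer carbons, C7 and C6, are methylene ends. The aldehyde carbon C8 carries O4, one hydrogen and a methylene group that links it to a furan ring. The reaction as drawn is `Br[C:5]([CH:3]=[CH2:6])=[CH2:7].c1coc(C[CH:8]=[O:4])c1>>Br[C:5]1=[CH:3][CH2:6][O:4][C@@H:8](Cc2ccco2)[CH2:7]1`.

What changes between the two sides? Two bonds form: C7-C8 and C6-O4. C5-C3 rises to a double bond. C7-C5 drops to a single bond, C3-C6 drops to a single bond and C8-O4 drops to a single bond. The product holds a six-membered ring.

As drawn, from left to right, this step is a hetero-Diels-Alder reaction of a diene with a heterodienophile.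

What should these groups do to the energies? The forecaster judged the carbonyl unactivated and the step uncatalyzed. The bromine would lower the donor ability of the diene somewhat and should not speed the step much. The furylmethyl group was thought to act as an ordinary alkyl-type group. The forecaster expected a barrier somewhat above those of all-carbon cycloadditions. The forecaster reasoned that the strong carbonyl pi bond would make the reaction less exothermic than an all-carbon case. It expected a clearly downhill step all the same.

How high is the barrier? Energies are given in electronic energy at ωB97M-V/def2-TZVP//B3LYP-D3(BJ)/def2-SVP in the gas phase and a barrier is counted from the separated molecules, unless something else is named. This step's numbers are for its exo transition state, which lies above the endo one. The calculation places the saddle point at a barrier of 23.6 kcal/mol at ωB97M-V/def2-TZVP//B3LYP-D3(BJ)/def2-SVP in the gas phase, in electronic energy, above the separated molecules. The blind forecast of 26.0 kcal/mol for the barrier in electronic energy above the separated molecules at ωB97M-V/def2-TZVP//B3LYP-D3(BJ)/def2-SVP in the gas phase turned out 2.4 kcal/mol too high.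

What happens to that figure in other kinds of energy? Zero-point energy is the vibrational energy that a molecule keeps even in its lowest state. Including it gives a barrier of 25.7 kcal/mol at ωB97M-V/def2-TZVP//B3LYP-D3(BJ)/def2-SVP in the gas phase, in electronic energy with zero-point energy, above the separated molecules. Enthalpy comes next, with a barrier of 24.9 kcal/mol at ωB97M-V/def2-TZVP//B3LYP-D3(BJ)/def2-SVP in the gas phase, in enthalpy, above the separated molecules. The step to free energy brings a barrier of 38.5 kcal/mol at ωB97M-V/def2-TZVP//B3LYP-D3(BJ)/def2-SVP in the gas phase, in free energy (harmonic, 1 atm), above the separated molecules. Treating the low modes separately brings a barrier of 39.8 kcal/mol at ωB97M-V/def2-TZVP//B3LYP-D3(BJ)/def2-SVP in the gas phase, in free energy (low modes after Grimme, 1 atm), above the separated molecules. The other standard state brings a barrier of 36.6 kcal/mol at ωB97M-V/def2-TZVP//B3LYP-D3(BJ)/def2-SVP in the gas phase, in free energy (harmonic, 1 M), above the separated molecules. With the low modes treated separately, that state brings a barrier of 37.9 kcal/mol at ωB97M-V/def2-TZVP//B3LYP-D3(BJ)/def2-SVP in the gas phase, in free energy (low modes after Grimme, 1 M), above the separated molecules.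

What do other levels make of the same geometries? Level after level on the same structures (the saddle point and the minima on both sides, from B3LYP-D3(BJ)/def2-SVP), the barrier in electronic energy above the separated molecules in the gas phase reads 17.9 kcal/mol at B3LYP-D3(BJ)/def2-SVP, 25.4 kcal/mol at B3LYP/6-31G(d), 20.1 kcal/mol at M06-2X/6-31G(d), 21.3 kcal/mol at ωB97X-D/def2-SVP and 23.6 kcal/mol at ωB97M-V/def2-TZVP. With B3LYP-D3(BJ)/def2-SVP as the reference, B3LYP/6-31G(d)//B3LYP-D3(BJ)/def2-SVP gives a barrier, counted from the separated molecules, that is 7.5 kcal/mol higher, in electronic energy in the gas phase. In the same comparison, with B3LYP-D3(BJ)/def2-SVP as the reference, M06-2X/6-31G(d)//B3LYP-D3(BJ)/def2-SVP gives a barrier, counted from the separated molecules, that is 2.2 kcal/mol higher, in electronic energy in the gas phase. Third of these, with B3LYP-D3(BJ)/def2-SVP as the reference, ωB97X-D/def2-SVP//B3LYP-D3(BJ)/def2-SVP gives a barrier, counted from the separated molecules, that is 3.4 kcal/mol higher, in electronic energy in the gas phase.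

What does a continuum medium do to the barrier? Going from the gas phase to a conductor-like polarizable continuum model of acetonitrile at B3LYP-D3(BJ)/def2-SVP, in electronic energy, raises the barrier, counted from the separated molecules, by 1.8 kcal/mol. Under a second model, going from the gas phase to the SMD (solvation model based on density) continuum model of acetonitrile at B3LYP-D3(BJ)/def2-SVP, in electronic energy, raises the barrier, counted from the separated molecules, by 1.4 kcal/mol. With the other solvent, going from the gas phase to a conductor-like polarizable continuum model of toluene at B3LYP-D3(BJ)/def2-SVP, in electronic energy, moves the barrier, counted from the separated molecules, by 0.9 kcal/mol: the two values count as about the same. Under its second model, going from the gas phase to the SMD (solvation model based on density) continuum model of toluene at B3LYP-D3(BJ)/def2-SVP, in electronic energy, moves the barrier, counted from the separated molecules, by 0.7 kcal/mol: the two values count as about the same.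

Where does the step lead? The path spans a reaction energy of -26.1 kcal/mol at ωB97M-V/def2-TZVP//B3LYP-D3(BJ)/def2-SVP in the gas phase, in electronic energy, between the minima at the two ends of the path. The path also shows a reaction energy of -24.1 kcal/mol at B3LYP-D3(BJ)/def2-SVP in the gas phase, in electronic energy, between the minima at the two ends of the path. The two sides show a reaction energy of -31.0 kcal/mol at ωB97M-V/def2-TZVP//B3LYP-D3(BJ)/def2-SVP in the gas phase, in electronic energy, between the separate, relaxed molecules of the two sides. The blind forecast of -19.0 kcal/mol for the reaction energy in electronic energy between the separate, relaxed molecules of the two sides at ωB97M-V/def2-TZVP//B3LYP-D3(BJ)/def2-SVP in the gas phase turned out 12.0 kcal/mol too high.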